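Trust the drawing and nothing else yet. The step as drawn is `COc1cccc([C:7]2=[C:3](C)[CH2:5][S@@:4](=O)[O:2][CH2:9]2)c1>>COc1cccc([C:7]([C:3](C)=[CH2:5])=[CH2:9])c1.O=[S:4]=[O:2]`. The reactant is a six-membered ring of C7, C3, C5, S4, O2 and C9, with a double bond between C7 and C3. C7 bears the aryl ring, whose methoxy group stands meta to the point of attachment, and C3 bears a methyl group. C5 and C9 are methylene groups: C5 is joined to S4, C9 to O2. S4 carries a second oxygen, doubly bonded and outside the ring.

As drawn, from left to right, this step is a retro-hetero-Diels-Alder loss of sulfur dioxide from a sultine to a diene.

Read off the two sides, C5-S4 and C9-O2 break. C5-C3 rises to a double bond, C7-C9 rises to a double bond, O2-S4 rises to a double bond, and C3-C7 drops to a single bond. On the product side, C5 and C9 are methylene ends on C3 and C7, and S4 leaves with O2 and its other oxygen. All of that is drawing; what happens along the path has to come from the calculation. Energies are given in electronic energy at B3LYP-D3(BJ)/def2-SVP in the gas phase, unless something else is named, and a barrier is counted from the minimum at the reactant end of the path. Also, by bond order is meant the Wiberg bond order in the IAO basis, by charge the IAO charge.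

Take C5-S4 and C9-O2, the two bonds that must break: what lengths and bond orders do they carry near the start of the stretch in which the bonds change? 2% into the stretch of the path in which the bonds change, the electronic energy at B3LYP-D3(BJ)/def2-SVP in the gas phase stands at 3.9 kcal/mol above the minimum at the reactant end of the path; C5-S4 is 2.00 Å long (bond order 0.74), C9-O2 is 1.46 Å long (0.90).

Where does the transition state lie? The transition state comes at 40% of the stretch of the path in which the bonds change. And how far have the bond changes come there? Judged by how far the bond changes have come at the transition state, 55% on average (under 40% early, over 60% late), the transition state is central; the per cent of the stretch says where it lies on the way, which is another measure.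

How high is that saddle point? The calculation gives a barrier in electronic energy above the minimum at the reactant end of the path at B3LYP-D3(BJ)/def2-SVP in the gas phase that comes to 19.4 kcal/mol. Beside it stands a barrier in electronic energy above the minimum at the reactant end of the path at ωB97M-V/def2-TZVP//B3LYP-D3(BJ)/def2-SVP in the gas phase that comes to 24.8 kcal/mol.

Do C9-O2 and C5-S4 change together, or one after the other? Along the path C9-O2 and C5-S4 change together. The path runs in one stage.

Now go past the transition state and ask again at C5 and C9: how much is left of C5-S4 and C9-O2? 52% into the stretch of the path in which the bonds change, the electronic energy at B3LYP-D3(BJ)/def2-SVP in the gas phase stands at 18.1 kcal/mol above the minimum at the reactant end of the path; C5-S4 is 2.40 Å long (bond order 0.30), C9-O2 is 2.13 Å long (0.24). At 52% of that stretch the path is not yet at its end: the energy there lies 11.2 kcal/mol above the minimum at the product end of the path. The step has a 6.9 kcal/mol reaction energy in electronic energy between the minima at the two ends of the path at B3LYP-D3(BJ)/def2-SVP in the gas phase. The transition state computed for this step is the exo one; the endo one lies lower in energy.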